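Let us put the step on the board and look at it for a while: `c1c(cc(c(c1)Oc1ccc(cc1)Cl)Cl)NC(c1cccc(S(=O)(C)=O)[c:9]1[O-:6])=O.[CH3:2][Cl:4]>>C(=O)(c1[c:9]([O:6][CH3:2])c(S(=O)(=O)C)ccc1)Nc1cc(Cl)c(cc1)Oc1ccc(Cl)cc1.[Cl-:4]`.

At first sight the forecaster thought of a single backside displacement at the methyl carbon. It reasoned that the anion and the chloromethane should first bind to each other as ion and dipole. The height of the saddle point above the separated molecules should then depend on how hard the nucleophile pushes.

The forecaster judged this nucleophile to be a poor one. It reasoned that the methylsulfonyl group should pull charge from the oxygen and that the hydrogen on the amide nitrogen should stabilise that charge. It thought too that the charge should spread into the ring. The forecaster argued that this charge would flow away from the oxygen at the saddle point, so part of that stabilisation should be lost. The forecaster concluded that the anion would be about as weak a base as chloride, so the step should be close to thermoneutral. It expected the saddle point to lie above the separate molecules, with the binding paying for only part of the internal climb.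

With a weak nucleophile and a small driving force, the saddle point should be central to somewhat late. The forecaster expected C2-Cl4 to be stretched well beyond its normal length, and it expected O6-C2 to stay longer than a finished ether bond.

Now we turn to the calculation.

What happens here is a substitution of halide by an aryloxide.

In the reactants the formal charge lies on O6, which is bonded to the ring carbon C9, and C2 is the methyl carbon bonded to Cl4.

Energies and coordinates come from OrbMol v2, a neural network potential.

Barriers start from the isolated molecules, in gas-phase electronic energy, unless said otherwise.

For the height of the saddle point, the calculation arrives at a barrier of 21.3 kcal/mol. The blind guess of 14.0 kcal/mol for the barrier was 7.3 kcal/mol too low. The path was traced from a single initial conformer.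

Next we look at the bonds themselves. The charges and the Wiberg bond orders were computed with GFN2-xTB. On the board go a bond order of 0.49 for O6-C2 in the transition state, a bond order of 0.36 for C2-Cl4 and a bond order of 1.21 for C9-O6.

Take C2-Cl4, the bond that breaks. The computed structures have C2-Cl4 measuring 1.80 Å at the reactant end and C2-Cl4 measuring 2.42 Å in the transition state. The guess of 2.25 Å for C2-Cl4 proved 0.17 Å too short.

Now take O6-C2, the bond that forms. Here we write down O6-C2 measuring 1.43 Å at the path's product end and O6-C2 measuring 1.84 Å at the saddle. The guess of 1.92 Å for O6-C2 proved 0.08 Å too long. The potential was built to copy ωB97M-V with def2-TZVPD.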